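`N/[CH:5]=[CH:3]/[CH:1]=[C:9]=O`

Four atoms, C5, C3, C1 and C9, make up the ring in which the bonds change at the saddle point of this reaction: `N/[CH:5]=[CH:3]/[CH:1]=[C:9]=O>>N[C@@H:5]1[C:9](=O)[CH:1]=[CH:3]1`. In this step, as in every member of its class, a carbon-carbon bond forms, a carbon-carbon single bond becomes a double bond and two carbon-carbon double bonds become single bonds; the members are steps that start from one molecule, all from a public data set and recomputed here. Of a structure only the changing bonds, and which of them have an atom in common, decide on membership; 10 non-hydrogen atoms is the largest member's size. The starting material is an open chain of four carbons with a ketene at one end and an amino group at the other. C9 is the central carbon of the ketene: it carries the oxygen by a double bond and is double-bonded to C1 as well. C1 carries one hydrogen and is joined by a single bond to C3, which also carries one hydrogen. C3 is double-bonded to C5, the other end of the chain, and C5 carries the amino group and one hydrogen. As drawn, the amino group and C1 stand trans across C5-C3. The two ends of the chain become bonded: C5-C9 forms. C5-C3 drops to a single bond, C1-C3 rises to a double bond, and C1-C9 drops to a single bond. What is new in the product is a four-membered carbon ring, a cyclobutenone, in which C9 is a ketone carbon and C5 is a saturated stereocentre as drawn. In this class one molecule passes through the saddle point; level, geometries and harmonic frequencies: B3LYP-D3(BJ)/def2-SVP, gas phase; both barriers count from the minimum at the reactant end of the path. To the electronic barrier is added the change in zero-point energy, the energy that a molecule's vibrations keep even at absolute zero. This step's barrier goes from 27.0 kcal/mol in electronic energy to 26.5 kcal/mol with zero-point energy: by -0.5 kcal/mol. 344 steps counted for the class: a median correction of -1.3 kcal/mol, four in five between -1.8 kcal/mol and -0.8 kcal/mol; this step's correction lies over that range. For a further step of the class: its electronic barrier less 1.3 kcal/mol, margin 0.5 kcal/mol: enough in at least four of five counted steps. Applied here the rule yields 25.7 kcal/mol, the calculation 26.5 kcal/mol; that leaves 0.8 kcal/mol, which is outside the margin.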